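Start with what sits at the atoms that react, in the reaction as drawn: `[F:2][C:3][F:1].CC(C)(c1ccc(Cl)cc1)[C:6]#[CH:5]>>CC(C)(c1ccc(Cl)cc1)[C:6]1=[CH:5][C@:3]1([F:2])[F:1]`. The step drawn here, read from left to right, is an addition of a singlet carbene to an alkyne (a cyclopropene forms).

What do you see at C3? Two fluorines, F1 and F2, and nothing else: this is a molecule of three atoms, with no hydrogen on C3 and no carbon neighbour, and no formal charge is drawn on any atom. Now take the other molecule. It is a terminal alkyne, with C5 and C6 joined by a triple bond. C5 is the terminal carbon and bears one hydrogen. C6 bears no hydrogen; its one substituent is a quaternary carbon, and that carbon carries two methyl groups and a para-chlorophenyl group. So the two ends of the triple bond differ, with a hydrogen on C5 and a carbon substituent on C6, while C3 carries the same element twice.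

Which bonds have to change? Two bonds form, C3-C5 and C3-C6, and C3 is the atom they share. C5-C6 drops to a double bond. Does anything leave? No: two molecules give one, and every atom of both stays in it. The methyl groups, the benzene ring and its chlorine stand outside every bond that changes.

And what do you get? A cyclopropene: a three-membered ring of C3, C5 and C6 with its double bond between C5 and C6, in which C3 bears F1 and F2, C5 its hydrogen and C6 the quaternary carbon.

Gas phase, electronic energies, barriers from the separated molecules; the geometries come from B3LYP-D3(BJ)/def2-SVP. This step's barrier reads 5.7 kcal/mol at B3LYP-D3(BJ)/def2-SVP and 12.2 kcal/mol at ωB97M-V/def2-TZVP, a move by +6.5 kcal/mol. That move has a median of +6.7 kcal/mol in its class (46 steps computed alike) and runs from +5.7 kcal/mol to +7.3 kcal/mol in eight of ten: this step lies inside that span. For a next step of this class computed alike: add the class's median to the barrier at B3LYP-D3(BJ)/def2-SVP and allow for 1.0 kcal/mol: in eight of ten or more of these steps the sum lay that near the barrier at ωB97M-V/def2-TZVP. This step's own sum, 12.4 kcal/mol, misses its barrier at ωB97M-V/def2-TZVP by 0.2 kcal/mol: within the allowance; with nothing added the two barriers lie 6.5 kcal/mol apart; this step is one of the 46 steps counted.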